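`N#C[C:6]([CH:3]=[CH2:9])=[CH2:5].C[C:2]([N+](=O)[O-])=[CH2:8]`

Six atoms make up the ring where the bonds change: going round, C2, C8, C5, C6, C3, C9, and back to C2. Four of them come from one molecule and two from the other. The four are the carbon chain of `N#C[C:6]([CH:3]=[CH2:9])=[CH2:5]`, a butadiene: C5 and C9 are its two methylene ends, C3 and C6 its inner carbons. C6 bears a cyano group, attached through the cyano carbon, and C3 bears one hydrogen. So the chain reads methylene, substituted carbon, plain carbon, methylene, with a double bond at each end. The other two ring atoms are the alkene carbons of `C[C:2]([N+](=O)[O-])=[CH2:8]`, a propene with a nitro group on its middle carbon. C8 is a bare methylene end. C2 bears the methyl group and the nitro group, the latter joined through nitrogen, and has no hydrogen.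

Two bonds form in the same step: C9-C2 forms between one methylene end of the butadiene and the carbon with the nitro and methyl groups, and C5-C8 forms between the other methylene end and the methylene of the propene. C9-C3 drops to a single bond, C6-C5 drops to a single bond, and C2-C8 drops to a single bond, while C3-C6 rises to a double bond. Every atom of both molecules stays. On this path the transition state is exo.

The product is `C[C@:2]1([N+](=O)[O-])[CH2:9][CH:3]=[C:6](C#N)[CH2:5][CH2:8]1`, a cyclohexene with six carbons in its ring. C6 keeps the cyano group and is now an alkene carbon, and C3 keeps its one hydrogen. C5, C8 and C9 are ring methylenes. C2 is a stereocentre, drawn with one configuration, and carries the methyl and nitro groups. C2 and C6 stand across the ring from each other, with C9 and C3 between them on one way round and C8 and C5 on the other. The cyano, nitro and methyl groups all stay outside the ring.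

This reaction's class has a card, which rests on 38 reactions of our own computing; each is, as drawn, a Diels-Alder reaction, and has a path that joins its two ends; all of them are computed here along the path that puts the dienophile's carbonyl, cyano or nitro group exo (away from the diene's inner carbons) and places the carbon that bears it 1,4 to the diene's substituted carbon on the new ring, and pair a 2-substituted open-chain diene with a 1,1-disubstituted alkene. At ωB97M-V/def2-TZVP//B3LYP-D3(BJ)/def2-SVP in the gas phase, all energies are electronic; a barrier counts from the separated molecules. From 14.9 kcal/mol to 18.5 kcal/mol run the middle eight tenths of the card's barriers; the median of all is 16.8 kcal/mol. How far such an estimate carries, the members show: left out in turn and given the median of the others, they are missed by 1.4 kcal/mol on the mean; for 82% of them the estimate lies within two kcal/mol. The card's estimate for this reaction, made without it, comes to 16.6 kcal/mol. Computed for this reaction itself, the barrier is 17.5 kcal/mol. This barrier lies inside the span in which eight of ten of the card's barriers lie. The estimate missed by 0.9 kcal/mol, too low; that is about as large as the card's mean error of 1.4 kcal/mol. At the saddle point, C9-C2: between 2.51 Å and 2.79 Å in eight of ten of the card's reactions, 2.62 Å by the card's estimate, 2.56 Å in the calculation; C5-C8: between 1.99 Å and 2.09 Å in eight of ten of the card's reactions, 2.03 Å by the card's estimate, 2.07 Å in the calculation. As judged by how far its bonds have changed, the saddle point is early.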